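`O(C)C(c1cccc(-c2cnc3c(c2)c(-c2cnc[n:2]c2)c[nH]3)c1)=O.c1c([CH2:5][Br:4])ccc(c1)F`

The bonds to watch are N2-C5 and C5-Br4 in `O(C)C(c1cccc(-c2cnc3c(c2)c(-c2cnc[n:2]c2)c[nH]3)c1)=O.c1c([CH2:5][Br:4])ccc(c1)F>>COC(=O)c1cc(-c2cnc3c(c2)c(-c2c[n+:2]([CH2:5]c4ccc(F)cc4)cnc2)c[nH]3)ccc1.[Br-:4]`. N2-C5 forms and C5-Br4 breaks. What happens here is a displacement of halide from an alkyl halide by the ring nitrogen of a pyridine-type heteroarene. The substrate has a six-membered ring with two nitrogens, attached to the five-membered ring of its fused core. N2 is one of those two nitrogens, and C5 is the methylene carbon of the fluorobenzyl bromide. In the product N2 bears a formal positive charge and Br4 stands alone as bromide.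

When a colleague quotes the barrier of this step, what exactly is being quoted? How high is the saddle point in bare electronic energy? What becomes of that figure in free energy? And what zero is it measured from?

For the numbers below, the measure is gas-phase electronic energy, from the separate molecules, where nothing else is named. Behind both geometries and energies stands OrbMol v2, which is a neural network potential. The calculation places the saddle point at a 23.8 kcal/mol barrier above the isolated molecules, in electronic energy. The path was traced from a single initial conformer.

Now the kind of energy. The treatment of low modes after Grimme gives each vibration an entropy between that of a harmonic oscillator and that of a free rotor, closer to the rotor the softer the vibration, while zero-point energy and enthalpy stay harmonic. In free energy (Grimme's treatment of low modes, 298 K, 1 atm), the barrier from the separate molecules stands 15.3 kcal/mol above its value in electronic energy. The same saddle point then comes out at a 39.1 kcal/mol barrier above the separate molecules, in free energy.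

That leaves the zero. Where does the count begin when two partners meet? Counting from the complex of the two partners instead of the separate molecules adds 9.8 kcal/mol to the electronic barrier. The calculation offers a 33.6 kcal/mol barrier above the two partners' complex, in electronic energy. Beside it stands a 34.3 kcal/mol barrier above the complex of both partners, in free energy. The potential was fitted to ωB97M-V in def2-TZVPD.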